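The reactant as drawn, `C/[N:5]=[C:4](/[O:2][C:9](C)=O)c1ccc([N+](=O)[O-])cc1`, carries a methyl group on N5 and a para-nitrophenyl ring on C4. C4 is doubly bonded to N5 and singly bonded to O2, and O2 holds the acetyl group through its carbonyl carbon C9, which bears its own methyl group and a doubly bonded oxygen. In the product, `C[C:9](=O)[N:5](C)[C:4](=[O:2])c1ccc([N+](=O)[O-])cc1`, the acetyl group stands on N5, so that N5 carries three carbon substituents: its methyl group, C4 and C9. In the same step O2-C9 breaks and N5-C9 forms. C4-O2 rises to a double bond, and C4-N5 drops to a single bond.

The saddle point of this step and the minima on both sides were optimised at B3LYP-D3(BJ)/def2-SVP in gas phase. Each of the two remaining levels is a single point on those structures. How high is the barrier to this transfer of the acetyl group? How far does that number differ from level to level? And what reaction energy does each level assign? The discussion concerns this one saddle point and names no level as correct.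

Throughout, barriers are counted from the reactant at its lowest located minimum; unless something else is named they are given in electronic energy, in the gas phase, at B3LYP-D3(BJ)/def2-SVP. The step meets a barrier in electronic energy above the reactant at its lowest located minimum at B3LYP-D3(BJ)/def2-SVP in the gas phase that comes to 18.4 kcal/mol. Next in the series, the transfer of the acetyl group carries a barrier in electronic energy above the reactant at its lowest located minimum at B3LYP-D3(BJ)/6-31G(d)//B3LYP-D3(BJ)/def2-SVP in the gas phase that comes to 18.9 kcal/mol. The remaining single point returns a barrier in electronic energy above the reactant at its lowest located minimum at PBE0-D3(BJ)/def2-TZVP//B3LYP-D3(BJ)/def2-SVP in the gas phase that comes to 18.3 kcal/mol.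

Now the two ends of the step, reactant and product. For the passage from `C/N=C(/OC(C)=O)c1ccc([N+](=O)[O-])cc1` to `CC(=O)N(C)C(=O)c1ccc([N+](=O)[O-])cc1`, the calculation yields a -18.0 kcal/mol reaction energy in electronic energy between the separate, relaxed molecules of the two sides at B3LYP-D3(BJ)/def2-SVP in the gas phase. The first of the single points assigns the step a -16.3 kcal/mol reaction energy in electronic energy between the separate, relaxed molecules of the two sides at B3LYP-D3(BJ)/6-31G(d)//B3LYP-D3(BJ)/def2-SVP in the gas phase. The second assigns it a -16.3 kcal/mol reaction energy in electronic energy between the separate, relaxed molecules of the two sides at PBE0-D3(BJ)/def2-TZVP//B3LYP-D3(BJ)/def2-SVP in the gas phase.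

How large is each shift of the barrier against the level at which the geometry was found? The levels come in the same order as before. Set against B3LYP-D3(BJ)/def2-SVP, B3LYP-D3(BJ)/6-31G(d)//B3LYP-D3(BJ)/def2-SVP moves the barrier, counted from the reactant at its lowest located minimum, by 0.6 kcal/mol, which counts as about the same, both in electronic energy in the gas phase. Set against B3LYP-D3(BJ)/def2-SVP, PBE0-D3(BJ)/def2-TZVP//B3LYP-D3(BJ)/def2-SVP moves the barrier, counted from the reactant at its lowest located minimum, by 0.0 kcal/mol, which counts as about the same, both in electronic energy in the gas phase.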